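`CS(=O)(=O)[C-:6]([N+:1](C)=[CH2:2])[C:7](C(F)F)=[O:5]`

A methylsulfonyl group on C6 and a difluoromethyl group on C7 are what I read off this drawing straight away: `CS(=O)(=O)[C-:6]([N+:1](C)=[CH2:2])[C:7](C(F)F)=[O:5]>>CS(=O)(=O)[C:6]1=[C:7](C(F)F)[O:5][CH2:2][N:1]1C`. The step drawn here, read from left to right, is a ring closure of an acyl azomethine ylide to a 4-oxazoline. The left side is one open-chain molecule carrying two formal charges on neighbouring atoms: minus on C6, plus on N1. N1 also bears a methyl group, and its double bond runs to C2, a methylene end. C7 is a ketone carbon with its double bond to O5. The right side is again one molecule, now a five-membered ring holding one nitrogen and one oxygen, with no formal charge anywhere. The new bond is C2-O5, which links the methylene carbon to the ketone oxygen and closes that ring. No link between two atoms is gone outright: the other changes in the drawing are changes of bond order. N1-C2 drops to a single bond. C7-O5 drops to a single bond as well, and the ketone is gone. C6-C7 rises to a double bond, which places the ring's one carbon-carbon double bond between the sulfonyl-bearing carbon and the carbon bearing the difluoromethyl group. Throughout this class one molecule becomes another; everything here is at B3LYP-D3(BJ)/def2-SVP in the gas phase, the geometries and harmonic frequencies too; for both reaction energies the reactant side's energy is taken off the product side's: a difference between the reactant and the product, each at its lowest located minimum; free energies are for ideal gases at 298.15 K, each species at 1 atm; the entropy term of a correction is minus that temperature times the change of entropy, so a loss of entropy gives it a plus sign. In electronic energy the reaction energy is -8.0 kcal/mol, in free energy -7.0 kcal/mol: this step's correction comes to +1.0 kcal/mol. By itself the entropy term is +0.1 kcal/mol: no molecule is gained or lost, so almost none of the free motion becomes vibration, or vibration free motion; the remaining +0.9 kcal/mol of the correction comes from zero-point energy and thermal enthalpy. Over all 17,607 computed steps in which one molecule becomes another, whatever their class, none larger than 26 non-hydrogen atoms, the median correction is +0.1 kcal/mol, four in five from -1.6 kcal/mol to +3.1 kcal/mol; without a class to go by, the rule by the count of molecules gives the estimate: the electronic reaction energy itself, with a margin of 3.0 kcal/mol. Within the class, over 55 counted steps, the correction has its median at +1.3 kcal/mol; +0.8 kcal/mol to +1.8 kcal/mol holds four of five; this step lies inside that range. For a further step of the class: add 1.3 kcal/mol to its electronic reaction energy to obtain the one in free energy; margin 0.5 kcal/mol, and at least four in five of the counted corrections lie that near the median; the two margins come from how far the corrections scatter; the error of the level itself is in neither. Worked on this step, the rule by the count of molecules keeps -8.0 kcal/mol; the calculation has -7.0 kcal/mol; the two lie 1.0 kcal/mol apart, inside the count's margin of 3.0 kcal/mol. The class's rule on this step: -8.0 kcal/mol plus 1.3 kcal/mol gives -6.7 kcal/mol, which lies 0.3 kcal/mol from the computed -7.0 kcal/mol, inside the class's margin of 0.5 kcal/mol; the nearer estimate is the class's.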